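`C[C:9]#[N+:6][O-:8].CC[C:4](C(F)(F)F)=[O:1]`

Notes to self, reacting atoms only. In the nitrile oxide, C9 carries a methyl group and is drawn triple-bonded to N6. N6 holds the formal plus charge and is joined to O8, which holds the formal minus charge. In the other partner, the carbonyl carbon C4 carries an ethyl group and a trifluoromethyl group, and O1 is its carbonyl oxygen. So one reacting carbon has a methyl group on it, and the other has an ethyl group and a trifluoromethyl group on it.

The reaction as drawn is `C[C:9]#[N+:6][O-:8].CC[C:4](C(F)(F)F)=[O:1]>>CC[C@:4]1(C(F)(F)F)[O:8][N:6]=[C:9](C)[O:1]1`.

The step drawn here, read from left to right, is a 1,3-dipolar cycloaddition of a nitrile oxide to a carbonyl group.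

Now the bookkeeping from the drawing. Two bonds form: C9-O1 and O8-C4. The product holds a ring of five atoms. Walking round it gives C4, O8, N6, C9, O1. O1-C4 drops to a single bond. C9-N6 is drawn triple on the left and double on the right. N6 and O8 carry formal charges on the left and none on the right, and the line between them is drawn single on both sides. C4 has three neighbours on the left and four on the right; C9 has two on the left and three on the right. O1 ends up bonded to both C4 and C9, and O8 to both C4 and N6.

Conventions for everything below: unless the sentence names something else, read every energy as electronic energy at B3LYP-D3(BJ)/def2-SVP in the gas phase and every barrier as measured from the complex of the two partners. Also, the charges are IAO charges and the bond orders are of Wiberg's kind, in the IAO basis.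

The path runs in one stage. The two distances to watch along it are C9-O1 and O8-C4. 5% into the stretch of the path in which the bonds change, the electronic energy at B3LYP-D3(BJ)/def2-SVP in the gas phase stands at 6.2 kcal/mol above the complex of the two partners; C9-O1 is 2.44 Å long (bond order 0.04), O8-C4 is 2.35 Å long (0.10).

Where does the transition state lie? The transition state comes at 42% of the stretch of the path in which the bonds change.

How high is the barrier? The calculation gives a 13.6 kcal/mol barrier in electronic energy above the complex of the two partners at B3LYP-D3(BJ)/def2-SVP in the gas phase. Next to it stands a 13.6 kcal/mol barrier in electronic energy above the complex of the two partners at ωB97M-V/def2-TZVP//B3LYP-D3(BJ)/def2-SVP in the gas phase.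

How far have the two forming bonds come at the transition state? Early or late is judged here by the bond orders: on average the two forming bonds have come 30% of their way at the transition state (early under 40%, late over 60%), which makes it early; the place on the way, in per cent of the stretch, is a second measure.

Now C9-O1 and O8-C4 once more. 75% into the stretch of the path in which the bonds change, the electronic energy at B3LYP-D3(BJ)/def2-SVP in the gas phase stands at 2.7 kcal/mol below the complex of the two partners; C9-O1 is 1.62 Å long (bond order 0.76), O8-C4 is 1.77 Å long (0.67).

From the point at 75% of that stretch the energy has 25.7 kcal/mol yet to fall to the minimum at the product end of the path. The step has a -28.4 kcal/mol reaction energy in electronic energy between the minima at the two ends of the path at B3LYP-D3(BJ)/def2-SVP in the gas phase. B3LYP-D3(BJ)/def2-SVP puts this step's reaction energy too high: on the same geometries ωB97M-V/def2-TZVP gives -36.7 kcal/mol.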